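Which bonds change in the step `C=[CH:9][C@@:4](C)(O)[C:5](C)(C)[CH:1]=O>>C[C:5](C)=[C:4](C)O.C=[CH:9][CH:1]=O`, and what margin does its barrier teach for a further step of the same class?

At the saddle point the reacting atoms C1, C5, C4 and C9 form a ring of four atoms. Sorted by what happens to the bonds, this step stands with steps that start from one molecule, from two public data sets, recomputed at one level, in which likewise a carbon-carbon bond forms, two carbon-carbon bonds break and a carbon-carbon single bond becomes a double bond. The class takes in which changing bonds share an atom and leaves out all else in a structure; in size the members go up to 10 non-hydrogen atoms.

The reactant is a single open-chain molecule with an aldehyde group at one end and a vinyl group at the other. C4 is a stereocentre: it bears a methyl group, a hydroxyl group, the vinyl group through C9, and C5. C5 is a quaternary carbon: it bears two methyl groups, C4 and the aldehyde carbon C1. Neither C4 nor C5 carries a hydrogen. C1 carries one hydrogen and a double bond to oxygen. C9 carries one hydrogen and a double bond to a terminal methylene.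

Four bonds change in the same step. C1-C9 forms, linking the vinyl carbon to the aldehyde carbon. C4-C9 breaks, parting the vinyl carbon from the hydroxyl-bearing carbon. C5-C1 breaks, parting the aldehyde carbon from the quaternary carbon. C4-C5 rises to a double bond.

One molecule enters and two leave. The new double bond makes an enol, in which C4 now bears a methyl group and the hydroxyl group, C5 bears two methyl groups, and the stereocentre is gone. The new single bond makes propenal, in which C1 now bears C9 as its vinyl group.

B3LYP-D3(BJ)/def2-SVP, gas phase, for energies, geometries and harmonic frequencies alike; in this class one molecule passes through the saddle point, and both barriers count from the minimum at the reactant end of the path. The energy that vibrations keep at absolute zero, the zero-point energy, differs between starting point and saddle point: that difference is added to the electronic barrier. For this step the calculation gives 59.7 kcal/mol in electronic energy and 58.1 kcal/mol with zero-point energy: its correction is -1.6 kcal/mol. 406 steps counted for the class: a median correction of -2.8 kcal/mol, four in five between -3.8 kcal/mol and -2.0 kcal/mol; this step's correction lies over that range. Taking 2.8 kcal/mol off the electronic barrier of each of these steps gave the one with zero-point energy to within 1.0 kcal/mol in at least four cases in five: the margin to keep. Checked on this step itself: 56.9 kcal/mol from the rule, 58.1 kcal/mol from the calculation, a distance of 1.2 kcal/mol, outside the margin.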